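Let us stand at the board with what the forecaster had in front of it: the two structures, the product, the bonds that change, the level, the medium and the question asked. Its view stopped there, and it saw no number of the calculation.

As drawn, from left to right, this step is a [2+2] cycloaddition of two ketenes to a cyclobutane-1,3-dione.

Partner A is `CC[C:3](C)=[C:7]=O`, which bears C3 and C7, and partner B is `O=[C:5]=[CH:8]Br`, which bears C5 and C8. We draw it out. Partner A carries an ethyl and a methyl group on C3, which is doubly bonded to C7, and C7 bears an oxygen. Partner B carries a bromine and a hydrogen on C8, which is doubly bonded to C5, and C5 bears the other oxygen. C3-C5 and C7-C8 are the new bonds. C3-C7 drops to a single bond, and so does C8-C5. The drawn product is a four-membered ring with two carbonyl groups.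

From these structures one would expect the ethyl and methyl groups to push electron density onto C3 and make it the best nucleophile of the pair. The forecaster reasoned that the bromine on C8 would withdraw electron density and make C5 the best electrophile. The forecaster pictured C3-C5 well advanced at the transition state and C7-C8 only beginning to form. It guessed a length for each of the two. The forecaster reasoned that this match would keep the barrier below that of two identical ketenes. It argued that two cumulated double bonds would still have to bend and that a ring would have to be built with no solvent to help. It assumed an added cost at C3 from the ethyl and methyl groups. It guessed a number for the barrier from all this. The forecaster judged the transition state central overall.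

Now we turn to the calculation, and we take the geometry to begin with, one new bond at a time.

The optimised saddle point has C3-C5 at 1.74 Å at the transition state. The forecast of 2.00 Å for C3-C5 is 0.26 Å longer than the calculated value.

The second new bond comes next, with C7-C8 at 2.64 Å. The forecast of 2.75 Å for C7-C8 is 0.11 Å longer than the calculated value and counts as a hit.

For scale, the path ends with C3-C5 at 1.55 Å at the product end of the path and C7-C8 at 1.55 Å.

Lengths alone leave us wanting a yardstick for the bonds themselves, so we fix one: by bond order is meant the Wiberg bond order in the IAO basis, by charge the IAO charge, at B3LYP-D3(BJ)/def2-SVP. The saddle point carries C3-C5 with a bond order of 0.63 at the transition state and C7-C8 with a bond order of 0.11. The two old double bonds appear as C3-C7 with a bond order of 1.21 and C8-C5 with a bond order of 1.47. C3-C5 stands at 68% of its change in bond order, and C7-C8 stands at 12% of its change in bond order. On average the two forming bonds stand at 40% of their change in bond order. The calculation assigns a synchronicity of 0.29 at the transition state. On where this saddle point sits along the path, the blind forecast that the transition state would be central does not hold: the transition state is early.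

Which way does charge travel at this point? The frontier orbitals are a place to start, and we write up the HOMO of partner A at -5.9 eV at B3LYP-D3(BJ)/def2-SVP beside the LUMO of partner B at -2.3 eV at B3LYP-D3(BJ)/def2-SVP. The gap from the HOMO of partner A to the LUMO of partner B at B3LYP-D3(BJ)/def2-SVP, 3.6 eV, is smaller than the gap from the HOMO of partner B to the LUMO of partner A at B3LYP-D3(BJ)/def2-SVP, 5.7 eV. In the computed structure, partner A has given up 0.45 e of charge at the transition state, and partner B has taken up 0.45 e of charge at the transition state. Atom by atom, C3 carries a charge of -0.17 e on C3 at the reactant end of the path and then a charge of -0.08 e on C3 at the transition state. C5 carries a charge of 0.42 e on C5 at the reactant end of the path and then a charge of 0.29 e on C5 at the transition state.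

That leaves the energies, and we settle the convention before we write any of them on the board: what follows is electronic energy at ωB97M-V/def2-TZVP on geometries from B3LYP-D3(BJ)/def2-SVP in the gas phase wherever nothing else is named, with each barrier counted from the separated molecules. The step as a whole comes with a -34.4 kcal/mol reaction energy in electronic energy between the separate, relaxed molecules of the two sides at ωB97M-V/def2-TZVP//B3LYP-D3(BJ)/def2-SVP in the gas phase.

What do the partners pay to reach the geometry of the saddle point, and what do they get back? The 13.9 kcal/mol of electronic energy to distort partner A, the 28.0 kcal/mol of electronic energy to distort partner B and the electronic interaction energy of -37.4 kcal/mol between them add up to the barrier of 4.5 kcal/mol in electronic energy above the separated molecules at B3LYP-D3(BJ)/def2-SVP in the gas phase.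

The height of the climb is the last thing on our board. In the calculation, on the geometries optimised at B3LYP-D3(BJ)/def2-SVP, the saddle point's and those of the minima on both sides, the barrier in electronic energy above the separated molecules in the gas phase comes to 4.5 kcal/mol at B3LYP-D3(BJ)/def2-SVP, 2.8 kcal/mol at B3LYP-D3(BJ)/6-31G(d), 5.0 kcal/mol at M06-2X/6-31G(d), 3.6 kcal/mol at PBE0-D3(BJ)/def2-TZVP and 8.1 kcal/mol at ωB97M-V/def2-TZVP. The blind forecast of 24.0 kcal/mol for the barrier in electronic energy above the separated molecules at ωB97M-V/def2-TZVP//B3LYP-D3(BJ)/def2-SVP in the gas phase lies 15.9 kcal/mol over the calculated value.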